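`N#CC[C:5](=[O:7])[CH:3]=[C:6]=[O:2].C[C:8](C(F)(F)F)=[O:9]`

Two new bonds have to be made here: O7-C8 forms and C6-O9 forms, and no bond of the drawn structures has to break outright. The partners are the acyl ketene `N#CC[C:5](=[O:7])[CH:3]=[C:6]=[O:2]` and the trifluoromethyl ketone `C[C:8](=[O:9])C(F)(F)F`. O7 is the ketone oxygen of the first molecule and C6 its ketene carbon; C8 and O9 are the carbonyl carbon and oxygen of the second. Within the first molecule O7-C5 drops to a single bond, C5-C3 rises to a double bond and C3-C6 drops to a single bond, while in the second C8-O9 drops to a single bond. The product `C[C@@:8]1(C(F)(F)F)[O:9][C:6](=[O:2])[CH:3]=[C:5](CC#N)[O:7]1` holds a six-membered ring with two oxygens in it, and C8 carries both the methyl and the trifluoromethyl group.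

How high is the barrier to this ring closure, and what does that word mean once one asks which kind of energy is quoted? A convention comes before any number: what follows is electronic energy at ωB97M-V/def2-TZVP on geometries from B3LYP-D3(BJ)/def2-SVP in the gas phase wherever nothing else is named, with each barrier counted from the separated molecules.

For the saddle point the calculation finds a barrier in electronic energy above the separated molecules at ωB97M-V/def2-TZVP//B3LYP-D3(BJ)/def2-SVP in the gas phase that comes to 2.8 kcal/mol. That is the bare starting figure. With the vibrational ground level counted in, the same saddle point has a barrier in electronic energy with zero-point energy above the separated molecules at ωB97M-V/def2-TZVP//B3LYP-D3(BJ)/def2-SVP in the gas phase that comes to 4.6 kcal/mol. The enthalpy of activation is the difference in heat content between the saddle point and the starting molecules, thermal energy included. Here it appears as a barrier in enthalpy above the separated molecules at ωB97M-V/def2-TZVP//B3LYP-D3(BJ)/def2-SVP in the gas phase that comes to 3.8 kcal/mol.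

What does the free energy make of it? As the computed frequencies have it, going from electronic energy to free energy (harmonic, 1 atm) at B3LYP-D3(BJ)/def2-SVP in the gas phase raises the barrier, counted from the separated molecules, by 16.5 kcal/mol. The result is a barrier in free energy (harmonic, 1 atm) above the separated molecules at ωB97M-V/def2-TZVP//B3LYP-D3(BJ)/def2-SVP in the gas phase that comes to 19.3 kcal/mol. Treating the soft vibrations differently leads to a barrier in free energy (low modes after Grimme, 1 atm) above the separated molecules at ωB97M-V/def2-TZVP//B3LYP-D3(BJ)/def2-SVP in the gas phase that comes to 19.4 kcal/mol.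

Which number does each other method return for the same geometries? Side by side, keeping the structures of the saddle point and of the minima on both sides as B3LYP-D3(BJ)/def2-SVP gave them, the barrier in electronic energy above the separated molecules in the gas phase is -3.9 kcal/mol at B3LYP-D3(BJ)/def2-SVP, 3.1 kcal/mol at B3LYP/6-31G(d), 1.4 kcal/mol at PBE0-D3(BJ)/def2-TZVP, 0.4 kcal/mol at ωB97X-D/def2-SVP and 2.8 kcal/mol at ωB97M-V/def2-TZVP. Against the geometry's own method, going from B3LYP-D3(BJ)/def2-SVP to B3LYP/6-31G(d)//B3LYP-D3(BJ)/def2-SVP, in electronic energy in the gas phase, raises the barrier, counted from the separated molecules, by 6.9 kcal/mol. Likewise, going from B3LYP-D3(BJ)/def2-SVP to PBE0-D3(BJ)/def2-TZVP//B3LYP-D3(BJ)/def2-SVP, in electronic energy in the gas phase, raises the barrier, counted from the separated molecules, by 5.3 kcal/mol, and going from B3LYP-D3(BJ)/def2-SVP to ωB97X-D/def2-SVP//B3LYP-D3(BJ)/def2-SVP, in electronic energy in the gas phase, raises the barrier, counted from the separated molecules, by 4.3 kcal/mol.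

One choice remains, the standard state, and with the other one the calculation arrives at a barrier in free energy (harmonic, 1 M) above the separated molecules at ωB97M-V/def2-TZVP//B3LYP-D3(BJ)/def2-SVP in the gas phase that comes to 17.4 kcal/mol.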